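How high is the barrier of this step, and from where do I count it?

Start with the drawing: `C1C[C:6](=[CH2:2])[C:7]1=[CH2:9].c1coc([CH:5]=[O:4])n1>>c1coc([C@@H:5]2[CH2:9][C:7]3=[C:6](CC3)[CH2:2][O:4]2)n1`. In the hydrocarbon, C2 and C9 are methylene ends, sitting on C6 and C7. Those two carbons are bonded neighbours in a four-membered ring. In the aldehyde, C5 carries O4 as its carbonyl oxygen and bears the oxazole ring. Going across the arrow, C9-C5 and C2-O4 are new bonds, and they close a ring of six atoms: C2, C6, C7, C9, C5 and O4. C7-C6 rises to a double bond. C5-O4 drops to a single bond, C9-C7 drops to a single bond, and C6-C2 drops to a single bond.

As drawn, from left to right, this step is a hetero-Diels-Alder reaction of a diene with a heterodienophile.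

The forecaster reasoned that the four-membered ring would lock the diene in shape. The forecaster thought that the azole would make the carbonyl a reasonable partner for a hydrocarbon diene. A carbonyl partner should still be sluggish. The forecaster argued that two new sigma bonds in place of two pi bonds should make the step clearly exothermic. That release should be less than an all-carbon case would give.

Now to your question. One convention comes first: what follows is electronic energy at ωB97M-V/def2-TZVP on geometries from B3LYP-D3(BJ)/def2-SVP in the gas phase, with each barrier counted from the separated molecules, wherever nothing else is named. For this step the calculation gives a barrier that comes to 20.9 kcal/mol above the separated molecules, in electronic energy at ωB97M-V/def2-TZVP//B3LYP-D3(BJ)/def2-SVP in the gas phase. On this barrier, the blind forecast of 24.0 kcal/mol for the barrier in electronic energy above the separated molecules at ωB97M-V/def2-TZVP//B3LYP-D3(BJ)/def2-SVP in the gas phase lies 3.1 kcal/mol over the calculated value.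

Next, the zero of the count. Two partners can also start from the complex that they form. That start yields a barrier that comes to 27.1 kcal/mol above the complex of the two partners, in electronic energy at ωB97M-V/def2-TZVP//B3LYP-D3(BJ)/def2-SVP in the gas phase.

Turn now to the double-zeta basis for the distance between the two zeros. Counted from the complex of the two partners the barrier in electronic energy at B3LYP-D3(BJ)/def2-SVP in the gas phase is 8.1 kcal/mol higher than counted from the separated molecules. Keep basis-set superposition in mind: with a double-zeta basis, partners that sit close use each other's basis functions, so the complex and the saddle point both come out a few kcal/mol too low relative to the separated molecules.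

Then keep the structures and change the method. Level after level on the same structures (the saddle point and the minima on both sides, from B3LYP-D3(BJ)/def2-SVP), the barrier in electronic energy above the separated molecules in the gas phase reads 16.3 kcal/mol at B3LYP-D3(BJ)/def2-SVP, 20.4 kcal/mol at B3LYP-D3(BJ)/def2-TZVP, 20.7 kcal/mol at ωB97X-D/6-311+G(d,p) and 20.9 kcal/mol at ωB97M-V/def2-TZVP. Taking the steps one at a time, from B3LYP-D3(BJ)/def2-SVP to B3LYP-D3(BJ)/def2-TZVP//B3LYP-D3(BJ)/def2-SVP the barrier, counted from the separated molecules, rises by 4.1 kcal/mol; both barriers are in electronic energy in the gas phase. Likewise, from B3LYP-D3(BJ)/def2-SVP to ωB97X-D/6-311+G(d,p)//B3LYP-D3(BJ)/def2-SVP the barrier, counted from the separated molecules, rises by 4.4 kcal/mol; both barriers are in electronic energy in the gas phase.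

Last come the surroundings. Going from the gas phase to a conductor-like polarizable continuum model of acetonitrile at B3LYP-D3(BJ)/def2-SVP, in electronic energy, moves the barrier, counted from the separated molecules, by 0.9 kcal/mol: the two values count as about the same. In the second model, going from the gas phase to the SMD (solvation model based on density) continuum model of acetonitrile at B3LYP-D3(BJ)/def2-SVP, in electronic energy, moves the barrier, counted from the separated molecules, by 0.5 kcal/mol: the two values count as about the same. One more pair remains. Going from the gas phase to a conductor-like polarizable continuum model of toluene at B3LYP-D3(BJ)/def2-SVP, in electronic energy, moves the barrier, counted from the separated molecules, by 0.5 kcal/mol: the two values count as about the same. In its second model, going from the gas phase to the SMD (solvation model based on density) continuum model of toluene at B3LYP-D3(BJ)/def2-SVP, in electronic energy, moves the barrier, counted from the separated molecules, by 0.5 kcal/mol: the two values count as about the same.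

So where does the step lead? The path has a reaction energy that comes to -13.8 kcal/mol between the minima at the two ends of the path, in electronic energy at B3LYP-D3(BJ)/def2-SVP in the gas phase. It also has a reaction energy that comes to -18.6 kcal/mol between the minima at the two ends of the path, in electronic energy at ωB97M-V/def2-TZVP//B3LYP-D3(BJ)/def2-SVP in the gas phase. The whole reaction has a reaction energy that comes to -24.7 kcal/mol between the separate, relaxed molecules of the two sides, in electronic energy at ωB97M-V/def2-TZVP//B3LYP-D3(BJ)/def2-SVP in the gas phase. The blind forecast of -21.0 kcal/mol for the reaction energy in electronic energy between the separate, relaxed molecules of the two sides at ωB97M-V/def2-TZVP//B3LYP-D3(BJ)/def2-SVP in the gas phase lies 3.7 kcal/mol over the calculated value.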